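Bonds to sort out in this step, drawn as `c12sc(c(c1c(ccc2)C)N)C(=O)c1cc(c(OC)c(OC[CH:6]=[CH2:2])[c:4]1)OC>>O1C[C@H:6]([CH2:2])[c:4]2c1c(c(OC)cc2C(c1sc2c(c1N)c(C)ccc2)=O)OC`: C6-C4 forms and C2-C6 falls to a single bond. No bond on the drawing breaks completely.

The reaction is a five-membered ring closure by an aryl radical on an allyl group.

What sits around the reacting atoms? C4 is the ring carbon with the unpaired electron. One ring neighbour of C4 carries the ketone carbonyl, which links on to the fused sulfur ring system with its amino group. The other ring neighbour carries the allyl oxygen. The two methoxy groups stand on the two ring carbons next along from that oxygen. C6 is the inner alkene carbon, joined to the oxygen through one methylene, and C2 is the terminal methylene. The product holds a new five-membered ring made of the oxygen, its methylene, two benzene ring carbons and one former alkene carbon. C2 stays outside that ring and carries the unpaired electron in the product.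

Note to self, the open questions: how far apart are C6 and C4 at the saddle, and how long is C2-C6 there? The reactant has C2-C6 at 1.32 Å at the reactant end. The computation gives C6-C4 measuring 2.34 Å at the transition state, alongside C2-C6 measuring 1.34 Å at the saddle point. The product has C6-C4 at 1.52 Å in the path's last minimum and C2-C6 measuring 1.48 Å at the product end of the path.

How high is the climb, and where does the step finish? On the energies, the scale is gas-phase electronic energy, from the minimum at the start of the path. Both energies and geometries were computed with OrbMol v2, a neural network potential. The computation finds a barrier of 2.4 kcal/mol. Computed for the whole step is a -33.9 kcal/mol reaction energy, between the minima at either end. The path was followed from one initial conformer. The potential stands in for ωB97M-V in def2-TZVPD.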